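Exam question: trace the reaction `N#C[C:3]#[N+:7][O-:1].COC(=O)C1=CC(=O)[CH:4]=[CH:8]C1=O>>COC(=O)C1=CC(=O)[C@H:4]2[O:1][N:7]=[C:3](C#N)[C@H:8]2C1=O` along its path, from the two separate molecules to the ring product, and state where the transition state lies and how high the barrier is.

Two bonds have to be made, C3-C8 and O1-C4, and none has to be broken outright. C8-C4 drops to a single bond, and C3-N7 goes from a triple to a double bond. The step drawn here, read from left to right, is a 1,3-dipolar cycloaddition of a nitrile oxide to an alkene.

The structures show what each atom brings. C3 carries the cyano group and is triple-bonded to N7. N7 bears a formal positive charge and is joined to O1, which bears a formal negative charge. C4 and C8 are the two ring carbons joined by a double bond; each holds one hydrogen and each is joined to a ring carbonyl carbon. The six-membered ring also holds a second carbon-carbon double bond, the one that carries the ester group, and this is drawn unchanged in the product. The cyano group stays on C3, and in the product N7 and O1 carry no formal charge. The product has a new five-membered ring, fused to the six-membered ring of the starting molecule.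

Heights and places on the path come from the calculation. For the energies, unless the sentence names something else, read every energy as electronic energy at B3LYP-D3(BJ)/def2-SVP in the gas phase and every barrier as measured from the complex of the two partners. For the bonds, the bond orders are of Wiberg's kind, in the IAO basis.

Take the two pairs of atoms that have to bond, C3 with C8 and O1 with C4: the point at 24% of the stretch of the path in which the bonds change has an electronic energy at B3LYP-D3(BJ)/def2-SVP in the gas phase of 15.3 kcal/mol above the complex of the two partners, with 2.30 Å for C3-C8 (bond order 0.19), 2.40 Å for O1-C4 (0.14).

Where does the transition state lie? The transition state comes at 34% of the stretch of the path in which the bonds change.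

How far have the two forming bonds come at that saddle point? At the transition state the two forming bonds stand, on average, at 28% of their change in bond order; under 40% counts as early and over 60% as late, so it is early; the per cent of the stretch measures something else, the place on the way.

How high is the saddle point? The calculation gives a barrier of 16.2 kcal/mol at B3LYP-D3(BJ)/def2-SVP in the gas phase, in electronic energy, above the complex of the two partners, and right beside it stands a barrier of 17.2 kcal/mol at ωB97M-V/def2-TZVP//B3LYP-D3(BJ)/def2-SVP in the gas phase, in electronic energy, above the complex of the two partners.

The path has a single stage.

Then the atoms to watch are again C3, C8, O1 and C4: the point at 98% of the stretch of the path in which the bonds change has an electronic energy at B3LYP-D3(BJ)/def2-SVP in the gas phase of 19.2 kcal/mol below the complex of the two partners, with 1.55 Å for C3-C8 (bond order 0.93), 1.62 Å for O1-C4 (0.81).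

The path goes on beyond the point at 98% of that stretch: the energy there is still 4.4 kcal/mol above the minimum at the product end of the path. The calculation assigns the step a -23.6 kcal/mol reaction energy at B3LYP-D3(BJ)/def2-SVP in the gas phase, in electronic energy, between the minima at the two ends of the path. This step's reaction energy is better taken from ωB97M-V/def2-TZVP, which on the same geometries gives -36.6 kcal/mol.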